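Question: for the step `Fc1ccc([C:1]#[N+:6][O-:9])cc1.Cl[C:8]#[CH:2]>>Fc1ccc(-[c:1]2[n:6][o:9][cH:2][c:8]2Cl)cc1`, how high is the barrier and what does the transition state look like?

On seeing the two structures, the forecaster reasoned that the three atoms C1, N6 and O9 should add across the carbon-carbon triple bond and that the ring should close in one transition state. The forecaster reasoned that the fluorophenyl group should lend C1 the larger frontier coefficient on the three-atom unit and that O9 should be the less reactive end. On the alkyne the chlorine was thought to push coefficient toward C2 and to leave C8 comparatively depleted. The forecaster concluded that joining C1 to C8 should bring the carbon-carbon contact clearly forward and that the oxygen-carbon contact should stay long. It judged that the mismatch at the terminal carbon would make this path somewhat less favourable than a strongly polarised addition would be. The forecaster argued that a strong ring and two rigid molecules should make the transition state early, with little distortion of either. The forecaster guessed one figure for the barrier above the encounter complex and one length for each forming bond, with the carbon-carbon distance the shorter of the two.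

Now to the answer. The step drawn here, read from left to right, is a 1,3-dipolar cycloaddition of a nitrile oxide to an alkyne. Partner A is `[O-:9][N+:6]#[C:1]c1ccc(F)cc1`, which bears C1, N6 and O9, and partner B is `[CH:2]#[C:8]Cl`, which bears C2 and C8. As drawn, C1 carries the fluorophenyl ring and is triply bonded to N6, and N6 carries O9. C8 carries the chlorine and is triply bonded to C2. The product `Fc1ccc(-[c:1]2[n:6][o:9][cH:2][c:8]2Cl)cc1` is a five-membered ring. C1-C8 and O9-C2 are the two new bonds.

The path has a single stage. The optimised saddle point has a C1-C8 distance of 2.27 Å at the transition state; the forecast of 2.20 Å for C1-C8 came out 0.07 Å too short, which counts as a hit. On the oxygen side, the same structure has an O9-C2 distance of 2.25 Å. The forecast of 2.42 Å for O9-C2 came out 0.17 Å too long. For comparison, the product carries a C1-C8 distance of 1.44 Å at the product end of the path and an O9-C2 distance of 1.34 Å.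

How far have these bonds come? For this question, by bond order is meant the Wiberg bond order in the IAO basis, by charge the IAO charge, at B3LYP-D3(BJ)/def2-SVP. The computed structure has C1-C8 with a bond order of 0.25 at the transition state and O9-C2 with a bond order of 0.23. C1-C8 stands at 21% of its change in bond order, and O9-C2 stands at 19% of its change in bond order. The two forming bonds have made 20% of their change in bond order on average. At the transition state, C1-C8 and O9-C2 are about equally far along. Inside the partners, the calculation has N6-O9 with a bond order of 1.42 at the transition state, C1-N6 with a bond order of 2.10 and C8-C2 with a bond order of 2.55. On charge, partner A has given up 0.04 e of charge at the transition state, and partner B has taken up 0.04 e of charge at the transition state. As to the look of this saddle point, the blind forecast that the transition state would be early holds: the transition state is early.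

The energies remain. For these, the level is ωB97M-V/def2-TZVP//B3LYP-D3(BJ)/def2-SVP in the gas phase, the energies are given in electronic energy and a barrier is counted from the complex of the two partners, unless something else is named. Distortion is the next entry: the saddle point requires 16.9 kcal/mol of electronic energy to distort partner A into its transition-state shape at B3LYP-D3(BJ)/def2-SVP in the gas phase. Alongside it stand 8.8 kcal/mol of electronic energy to distort partner B into its transition-state shape at B3LYP-D3(BJ)/def2-SVP in the gas phase. Against these costs stands an electronic interaction energy of -13.8 kcal/mol between the two distorted partners at the transition state at B3LYP-D3(BJ)/def2-SVP in the gas phase. Between the two ends of the step lies a reaction energy that comes to -81.8 kcal/mol in electronic energy between the minima at the two ends of the path at ωB97M-V/def2-TZVP//B3LYP-D3(BJ)/def2-SVP in the gas phase. A first figure for the climb is a barrier that comes to 11.8 kcal/mol in electronic energy above the separated molecules at B3LYP-D3(BJ)/def2-SVP in the gas phase. The question as posed is answered by a barrier that comes to 20.6 kcal/mol in electronic energy above the complex of the two partners at ωB97M-V/def2-TZVP//B3LYP-D3(BJ)/def2-SVP in the gas phase. The blind forecast of 14.0 kcal/mol for the barrier in electronic energy above the complex of the two partners at ωB97M-V/def2-TZVP//B3LYP-D3(BJ)/def2-SVP in the gas phase came out 6.6 kcal/mol too low.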